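What has to happen to the bonds in `COC[C:3]#[C:5][CH2:2][B:1]1OCCO1.C[CH:9]=[O:8]>>COC[C:3](=[C:5]=[CH2:2])[C@H:9](C)[O:8][B:1]1OCCO1`, and what do the two sides of this step look like?

C3-C9 and B1-O8 have to be made, and C2-B1 has to be broken. The step drawn here, read from left to right, is a propargylboration of an aldehyde, in which the far end of the triple bond takes the carbonyl carbon over a ring of six.

Two molecules stand on the left. One is a boronic ester of ethylene glycol: B1 sits in a five-membered ring with two oxygens and two carbons, and its remaining bond goes to the methylene carbon C2. C2 is joined to C5, C5 is tied to C3 by the triple bond, and C3 carries a methoxymethyl group. The other molecule is acetaldehyde, whose carbonyl carbon C9 bears a methyl group and a hydrogen and is doubly bonded to O8.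

One molecule stands on the right, an allene that carries a borate ester. C2 is a terminal methylene there, C5-C2 rises to a double bond, and C3-C5 is drawn as a double bond as well. O8-C9 drops to a single bond. C9 has four different groups around it, methyl, hydrogen, O8 and C3, and is drawn with one definite configuration. B1 has three oxygens around it, O8 and the two of its ring.

The two levels differ in how the energy is computed, not in the structures: the geometries are those of B3LYP-D3(BJ)/def2-SVP; the comparison is of electronic energies in the gas phase; a reaction energy is the difference between the separate, relaxed molecules of the two sides. This step's reaction energy reads -49.2 kcal/mol at B3LYP-D3(BJ)/def2-SVP and -41.4 kcal/mol at B3LYP-D3(BJ)/def2-TZVP; the shift is +7.8 kcal/mol. Within the class, over 48 counted steps, the shift has its median at +5.2 kcal/mol; +4.8 kcal/mol to +6.4 kcal/mol holds eight of ten; this step is among those counted and lies over that span. For a further step of this class, add 5.2 kcal/mol to the value at B3LYP-D3(BJ)/def2-SVP, and the result estimates that step's reaction energy at B3LYP-D3(BJ)/def2-TZVP, with a margin of 1.2 kcal/mol, that span's farthest reach from its median; the margin tells how well the one level can stand in for the other in this class, not how accurate either is. For this step the rule yields -49.2 kcal/mol plus 5.2 kcal/mol, that is -44.0 kcal/mol, against -41.4 kcal/mol at B3LYP-D3(BJ)/def2-TZVP, a gap of 2.6 kcal/mol, outside the margin; taken over unchanged, the value at B3LYP-D3(BJ)/def2-SVP would lie 7.8 kcal/mol from the one at B3LYP-D3(BJ)/def2-TZVP.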